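`COC(=O)[N-:2]/[N+:5](C)=[N:1]/C.C[CH:7]=[CH2:8]>>COC(=O)[N:2]1[N:5](C)[N:1](C)[CH2:8][C@@H:7]1C`

`COC(=O)[N-:2]/[N+:5](C)=[N:1]/C.COC(=O)[CH:7]=[CH2:8]>>COC(=O)[N:2]1[N:5](C)[N:1](C)[CH2:8][C@@H:7]1C(=O)OC`

The two reactions shown share their class: either one, taken from left to right as drawn, is a 1,3-dipolar cycloaddition of an azimine to an alkene.

The one change between the two drawings: C7 carries a methyl group in the methyl member and a methoxycarbonyl group in the methoxycarbonyl member. The azimine on the left-hand side is the same in both, a chain of three nitrogens, N2, N5, N1. N2 has a formal negative charge and its own methoxycarbonyl group, N5 has a formal positive charge and a methyl group, and N1 has a methyl group and a double bond to N5. Beside it stands the alkene, C7 double-bonded to C8, with C8 a plain methylene end. The right-hand side of each reaction is one neutral molecule, a five-membered ring running N2, N5, N1, C8, C7. Two bonds form: N1-C8 and N2-C7. N1-N5 drops to a single bond, C8-C7 drops to a single bond, and the formal charges on N2 and N5 are gone. Now the varied group. On the left-hand side it sits directly on C7, an alkene carbon whose bonds change, with C8 next to it. On the right-hand side it sits on the same C7, now a ring carbon, so it stands on one end of the new bond N2-C7 and next to the C8 end of the new bond N1-C8.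

A reaction energy is, for both members, the difference between the separate, relaxed molecules of the two sides, left-hand side subtracted from right-hand side; the four reaction energies are computed at B3LYP-D3(BJ)/def2-SVP for the gas phase; the structures of reactants and products were optimised once, at B3LYP-D3(BJ)/def2-SVP, and their harmonic frequencies come from that level too; two reaction energies within 1.0 kcal/mol of each other are too close to call; otherwise the more negative one is named as the lower; in the free energies the temperature is 298.15 K and each molecule is an ideal gas at 1 atm; a product that is one molecule has less free motion than the two reactants had, and only the free energy counts that loss of entropy.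

In electronic energy, -41.7 kcal/mol is computed as the reaction energy of the methyl member, -46.7 kcal/mol as that of the methoxycarbonyl member: a difference of 5.0 kcal/mol, and the methoxycarbonyl member lies lower.

In free energy the methyl member shows a reaction energy of -23.1 kcal/mol, the methoxycarbonyl member one of -29.4 kcal/mol; the difference comes to 6.3 kcal/mol, and the lower value belongs to the methoxycarbonyl member.

On paper, the methoxycarbonyl member's reaction forwards and the methyl member's backwards add up to an exchange, whose energy is the methoxycarbonyl member's reaction energy less the methyl member's.

The methyl member's reaction energy shifts by +18.6 kcal/mol between electronic energy and free energy; the methoxycarbonyl member's shifts by +17.3 kcal/mol; that takes the difference from -5.0 kcal/mol to -6.3 kcal/mol: a change of 1.3 kcal/mol.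

In this class, where 289 pairs of 214 reactions are counted, one reaction energy shifts by 19.2 kcal/mol and a pair's difference by 0.6 kcal/mol (median sizes); in eight pairs out of ten the difference changes by 1.0 kcal/mol at most; for the 224 pairs that can be ranked in electronic energy, the ranking in free energy is the same in 208, reversed in none and too close to call in 16; this pair was itself counted.

If a further pair from the class is to be judged, the difference in electronic energy serves as the estimate in free energy, to within 1.0 kcal/mol eight times out of ten; of the 224 ranked pairs the ranking survives in 208; the 0.6 kcal/mol of a difference compares with 19.2 kcal/mol for a reaction energy on its own: at least double; the 1.0 kcal/mol reflects how the differences scatter, not how accurate the harmonic treatment is.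

Carried over unchanged, this pair's difference would be off by 1.3 kcal/mol, outside the 1.0 kcal/mol allowed; in electronic energy as in free energy, the lower reaction energy belongs to the methoxycarbonyl member.

How often such an estimate holds was counted on some computed cases of the class; for further cases it may hold less often.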